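For the step `CC(C)[CH2:2]n1c(=O)n(C)c(=O)c2c1ncn2Cc1ccncc1.O=C1c2ccccc2C(=O)[N:9]1[O:8]>>CC(C)[CH:2]n1c(=O)n(C)c(=O)c2c1ncn2Cc1ccncc1.O=C1c2ccccc2C(=O)[N:9]1[OH:8]`, how high does the barrier lie, and what do C2-H2 and H2-O8 look like at the saddle point?

This is a hydrogen atom transfer to the phthalimide N-oxyl radical.

The answer begins with the drawn structures. H2-O8 forms and C2-H2 breaks. In the substrate, C2 is a methylene carbon of the side chain: it carries H2 and a second hydrogen, and it is bonded to a nitrogen of the fused ring system and to a carbon that bears two methyl groups. That ring nitrogen stands between a carbonyl carbon and a ring-fusion carbon. In the phthalimide oxyl, O8 carries the unpaired electron and is bonded to N9 alone. N9 is a member of a five-membered ring, flanked by two carbonyl carbons. On the product side, C2 is a carbon radical with a single hydrogen, and O8 bears the former H2.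

Three questions come out of these drawings. How long are the bonds to H2 in the transition state? What happens to N9-O8, drawn as a single bond on the product side and bearing the radical oxygen on the reactant side? What is the barrier, and where does the step finish?

For comparison, the substrate has C2-H2 of length 1.09 Å at the path's start, and `O=C1c2ccccc2C(=O)[N:9]1[OH:8]` has H2-O8 of length 0.98 Å at the path's end. The transition state shows lengths of 1.20 Å for H2-O8 and 1.33 Å for C2-H2. Across the three structures, the bond between O8 and N9 shows an N9-O8 separation of 1.25 Å at the reactant end, N9-O8 measuring 1.33 Å in the transition structure and N9-O8 measuring 1.36 Å at the path's product end.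

Now the energies. For these, gas-phase free energy (low modes after Grimme, 1 atm and 298 K) is meant, measured from the partners' complex. A neural network potential named OrbMol v2 yielded the energies and geometries. The potential mimics ωB97M-V/def2-TZVPD. Each electronic energy holds a correction from a small network taught on related steps at the potential's target DFT level. For this step the calculation gives a barrier of 22.3 kcal/mol. The step closes with an energy of reaction of 15.9 kcal/mol between the path's two minima, where the products stay together as one complex. A single arrangement and conformer of the partners was followed, and a lower one may exist. The correction enters the electronic energy only, and the thermal terms are the potential's own.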